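`Fc1c(F)c(F)c([N:1]=[N+:3]=[N-:6])c(F)c1F.C[C:9]1=[CH:4]C1`

The nitrogen N1 of the azide `Fc1c(F)c(F)c([N:1]=[N+:3]=[N-:6])c(F)c1F` carries a benzene ring whose five remaining carbons all bear fluorine, the two neighbours of the attachment point among them. N3, in the middle of the chain, has a formal positive charge, and N6, at its open end, a formal negative charge. The alkene `C[C:9]1=[CH:4]C1` is a three-membered ring with the double bond C4-C9 inside it: C9 bears a methyl group, C4 a hydrogen, and both are joined to the same methylene carbon. The drawn product is `C[C@@:9]12C[C@@H:4]1[N:1](c1c(F)c(F)c(F)c(F)c1F)[N:3]=[N:6]2`. In it, the bonds N1-C4 and N6-C9 form, C4-C9 drops to a single bond, and N1-N3 drops to a single bond as well. C9 now holds the methyl group, the methylene carbon, C4 and N6; C4 holds a hydrogen, the methylene carbon, C9 and N1. The fluorinated ring stays on N1. No atom is lost: everything in the two starting molecules reappears in the product. The new ring holds three nitrogen atoms and two carbons, and it shares its carbon-carbon bond with the three-membered ring. The height of the barrier and the place of the transition state on the path remain open, and the calculation speaks to both.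

The step drawn here, read from left to right, is a 1,3-dipolar cycloaddition of an azide to an alkene. Along the path the bonds change in one stage. The level is B3LYP-D3(BJ)/def2-SVP in the gas phase, the energies are given in electronic energy and a barrier is counted from the complex of the two partners, unless something else is named. Bond orders are Wiberg bond orders in the IAO basis.

The atoms to look at along the path are N1 and C4 on one side, N6 and C9 on the other. 1% of the way along the stretch of the path in which the bonds change, the electronic energy at B3LYP-D3(BJ)/def2-SVP in the gas phase lies 8.6 kcal/mol above the complex of the two partners; N1-C4 measures 2.52 Å (bond order 0.06), N6-C9 measures 2.62 Å (0.05). Where does the transition state lie? The transition state is reached at 31% of the stretch of the path in which the bonds change. What distances separate N1 from C4 and N6 from C9 at that transition state? 31% of the way along the stretch of the path in which the bonds change, the electronic energy at B3LYP-D3(BJ)/def2-SVP in the gas phase lies 14.3 kcal/mol above the complex of the two partners; N1-C4 measures 2.26 Å (bond order 0.23), N6-C9 measures 2.25 Å (0.26). How far have the two forming bonds come there? Early or late is judged here by the bond orders: on average the two forming bonds have come 24% of their way at the transition state (early under 40%, late over 60%), which makes it early; the place on the way, in per cent of the stretch, is a second measure. How high is the barrier? The calculation gives a 14.3 kcal/mol barrier in electronic energy above the complex of the two partners at B3LYP-D3(BJ)/def2-SVP in the gas phase. Beside it stands an 18.1 kcal/mol barrier in electronic energy above the complex of the two partners at ωB97M-V/def2-TZVP//B3LYP-D3(BJ)/def2-SVP in the gas phase.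

The bonds N1-C4 and N6-C9 remain the ones to look at. 75% of the way along the stretch of the path in which the bonds change, the electronic energy at B3LYP-D3(BJ)/def2-SVP in the gas phase lies 9.7 kcal/mol below the complex of the two partners; N1-C4 measures 1.82 Å (bond order 0.73), N6-C9 measures 1.71 Å (0.81). The point at 75% of that stretch is not the path's end: its energy stands 35.0 kcal/mol above the minimum at the product end of the path. The step has a reaction energy that comes to -44.7 kcal/mol in electronic energy between the minima at the two ends of the path at B3LYP-D3(BJ)/def2-SVP in the gas phase.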